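What can be read off the drawing before anything is trusted to a number? The reactant `N#C[C@@H](N)[CH2:3][OH:5]` carries a hydroxyl group on C3, and C3 is a methylene carbon joined to a stereocentre that bears an amino group and a cyano group. Neither of these two groups is attached to a reacting atom; both sit one carbon away. The products are `[H][H]` and the aldehyde `N#C[C@@H](N)[CH:3]=[O:5]`. To get there, C3-H3 breaks and O5-H5 breaks, H3-H5 forms, and C3-O5 rises to a double bond. The reacting atoms C3, H3, H5 and O5 form a ring of four atoms at the transition state, and no second molecule takes part.

What would one expect from this alone? The forecaster reasoned that two strong bonds would have to give way while the new bonds were only partly made, so the step should be very costly. It thought that the amino and cyano groups would pull in opposite directions and largely cancel, so the barrier should stay close to that of a simple primary alcohol; that premise is probably mistaken, since through a saturated carbon both groups withdraw electrons inductively. The forecaster pictured H3 as hydride-like and its bond to carbon as the weaker and more polarizable one, so C3-H3 should stretch toward H5 before H3-H5 develops. The forecaster judged the step to be strongly endothermic, so the transition state should look like the products and lie late. It expected a single transition state with no intermediate, so the path should run in one stage.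

Two conventions have to be fixed before any value means anything. On the energies, what follows is electronic energy at B3LYP-D3(BJ)/def2-SVP in the gas phase wherever nothing else is named, with each barrier counted from the minimum at the reactant end of the path. On the bonds, by bond order is meant the Wiberg bond order in the IAO basis, by charge the IAO charge.

Where do the four atoms stand near the reactant end of the stretch, and what has already been paid there? In the calculation, at 10% of the stretch of the path in which the bonds change the electronic energy at B3LYP-D3(BJ)/def2-SVP in the gas phase is 62.3 kcal/mol above the minimum at the reactant end of the path, with H3-H5 at 1.36 Å (bond order 0.02), C3-H3 at 1.31 Å (0.82), O5-H5 at 1.08 Å (0.66).

The next thing to know is the top of the path. How high is it? The path's own level yields a barrier of 96.0 kcal/mol in electronic energy above the minimum at the reactant end of the path at B3LYP-D3(BJ)/def2-SVP in the gas phase. Does a second functional with a different basis say something else on the same geometry? It returns a barrier of 97.9 kcal/mol in electronic energy above the minimum at the reactant end of the path at ωB97M-V/def2-TZVP//B3LYP-D3(BJ)/def2-SVP in the gas phase. Set against the height, the blind forecast of 85.0 kcal/mol for the barrier in electronic energy above the minimum at the reactant end of the path at B3LYP-D3(BJ)/def2-SVP in the gas phase lies 11.0 kcal/mol under the calculated value.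

Where along the bond changes does that summit sit? The computed answer is that the transition state lies at 41% of the stretch of the path in which the bonds change. Regarding its position, the blind forecast that the transition state would be late does not hold: judged by how far the bond changes have come, the transition state is central.

Which of the bonds is how far along there? At the transition state, H3-H5 is less advanced than C3-H3. Turning to the sequence along the whole path: the blind forecast that C3-H3 would change before H3-H5 along the path has the numbers leaning in its favour: the bond orders put C3-H3 ahead, though not by enough on every measure for a firm call.

Is there any pause or second climb on the way? The forecast that the path would run in one stage holds: the path runs in one stage.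

What remains to inspect is the product end, where the two hydrogens and the carbonyl fragment are to be looked at: at 98% of the stretch of the path in which the bonds change the electronic energy at B3LYP-D3(BJ)/def2-SVP in the gas phase is 53.2 kcal/mol above the minimum at the reactant end of the path, with H3-H5 at 0.76 Å (bond order 0.87), C3-H3 at 1.94 Å (0.03), O5-H5 at 1.95 Å (0.00).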